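The bonds to make and break, straight from the drawing: `COc1ccc[n:9][c:8]1[N:5]=[N+:1]=[N-:2]>>COc1ccc[n:9]2[c:8]1[n:5][n:1][n:2]2`. The step drawn here, read from left to right, is an azide-tetrazole ring closure. N9-N2 is the one new bond, and nothing breaks as drawn. The reactant is a pyridine whose ring nitrogen is N9. Next to N9 in the ring stands C8, which carries the azide group through N5, and the chain runs from N5 through N1 to the terminal nitrogen N2. N1 bears the formal plus charge and N2 the formal minus charge. N9 carries nothing beyond its two ring bonds, and N2 has N1 as its sole partner. The other ring neighbour of C8 carries the methoxy group. C8-N5, drawn single in the reactant, gains double-bond character. The product is a bicycle with no formal charges: a five-membered ring of four nitrogens and one carbon, fused to a six-membered ring. N9 and C8 are the atoms shared by its two rings. Nothing was optimised in a solvent model: the gas-phase geometries are kept, and the energy in such a model is computed on them as they are; a barrier is counted from the reactant at its lowest located minimum; every barrier here is an electronic energy at B3LYP-D3(BJ)/def2-SVP. For this step the calculation gives a barrier of 20.0 kcal/mol in the gas phase and of 21.7 kcal/mol in a conductor-like polarizable continuum model of acetonitrile, a shift of +1.7 kcal/mol with the change of medium. With 414 steps of this class counted, the median shift of the barrier is -1.2 kcal/mol; eight of ten lie between -1.8 kcal/mol and -0.5 kcal/mol; this step, itself counted, lies above that span. If a further step of this class is in question, the class's rule gives that step's barrier in the conductor-like model of acetonitrile as the one in the gas phase less 1.2 kcal/mol; the margin that goes with the estimate is 0.7 kcal/mol (so far does the span reach from its median); such a margin leaves the continuum model's own error aside; more than half of the median shift is margin here (0.7 kcal/mol of 1.2 kcal/mol): the direction carries to a further step, the size much less so. This step's barrier by the rule is 20.0 kcal/mol less 1.2 kcal/mol, which is 18.8 kcal/mol; the barrier computed in the conductor-like model of acetonitrile is 21.7 kcal/mol, and that leaves 2.9 kcal/mol, outside the margin; with nothing taken off the gap would be 1.7 kcal/mol: on this step the rule does worse than leaving the barrier as it is.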